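I read a scheme like this from the left, at the reactant end of the path, where the two molecules are still separate and every bond stands as drawn: `CCC/[C:1](C)=[S+:8]/[O-:2].C[C:6]#[C:4]CC#N>>CCC[C@@:1]1(C)[S:8][O:2][C:4](CC#N)=[C:6]1C`. As drawn, from left to right, this step is a 1,3-dipolar cycloaddition of a sulfine (a thiocarbonyl oxide) to an alkyne.

In the left-hand partner, C1 carries a methyl group and a propyl chain, and it is double-bonded to S8. S8 carries the positive charge and is joined to O2, which carries the negative charge. That gives three atoms in a row, C1, S8 and O2, with C1 and O2 as the two outer atoms.

The other partner is a small alkyne. C6 and C4 are the two carbons of the triple bond. C6 carries a methyl group, and C4 carries a methylene that leads on to the cyano group. The cyano group stays as drawn on both sides of the arrow, and so does the propyl chain.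

Now the right-hand side. C1 is bonded to C6 and O2 is bonded to C4, which closes a ring of five atoms: C1, S8, O2, C4 and C6. Two bonds form, C1-C6 and O2-C4. In the ring, C1-S8 drops to a single bond, and C6-C4 is drawn as a double bond where the left side has a triple bond. The two charges are gone from the drawing. C1 ends up as a ring carbon with four different groups on it: the methyl group, the propyl chain, S8 and C6.

The drawing tells me which bonds are at stake. It leaves open where the energy goes along the way, and that is what I want from a calculation.

The level is B3LYP-D3(BJ)/def2-SVP in the gas phase and the energies are given in electronic energy, unless something else is named; a barrier is counted from the complex of the two partners. By bond order is meant the Wiberg bond order in the IAO basis.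

Where does the transition state lie? The transition state comes at 39% of the stretch of the path in which the bonds change. How high is it? The calculation finds a barrier in electronic energy above the complex of the two partners at B3LYP-D3(BJ)/def2-SVP in the gas phase that comes to 23.0 kcal/mol. Beside that stands a barrier in electronic energy above the complex of the two partners at ωB97M-V/def2-TZVP//B3LYP-D3(BJ)/def2-SVP in the gas phase that comes to 29.8 kcal/mol. How far have the bond changes come at this transition state? Judged by how far the bond changes have come at the transition state, 31% on average (under 40% early, over 60% late), the transition state is early; the per cent of the stretch says where it lies on the way, which is another measure. Along the path the bonds change in one stage.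

Now look at the two pairs of atoms being joined, C1 with C6 and O2 with C4. 51% into the stretch of the path in which the bonds change, the electronic energy at B3LYP-D3(BJ)/def2-SVP in the gas phase stands at 20.0 kcal/mol above the complex of the two partners; C1-C6 is 2.14 Å long (bond order 0.51), O2-C4 is 1.95 Å long (0.49). Stay with C1-C6 and O2-C4 for a second look. 97% into that stretch the energy stands at -27.2 kcal/mol; C1-C6 is 1.65 Å long (bond order 0.93), O2-C4 is 1.42 Å long (0.99). The point at 97% of that stretch is not the path's end: its energy stands 21.0 kcal/mol above the minimum at the product end of the path. Overall the step has a -48.2 kcal/mol reaction energy in electronic energy between the minima at the two ends of the path at B3LYP-D3(BJ)/def2-SVP in the gas phase. The def2-SVP basis is too small for the bonds of oxidised sulfur. With the geometries unchanged, a better level, ωB97M-V/def2-TZVP, gives this step a reaction energy of -41.0 kcal/mol.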